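What could a forecaster see here, and what could it not? It could see the drawn structures and the list of bonds that change, and it could see no number of the calculation. The step as drawn is `CC(C)[C:4]1=[CH:1][CH2:9][N:3]=[N:7][C@H:5]1C>>CC(C)/[C:4]([CH:1]=[CH2:9])=[CH:5]/C.[N:3]#[N:7]`. As drawn, from left to right, this step is a retro-Diels-Alder loss of dinitrogen from a 3,6-dihydropyridazine to a diene.

Start with the ring of the reactant. It has six members: C4, C1, C9, N3, N7 and C5. C4 carries the isopropyl group, C5 carries a methyl group, and C9 is a methylene. Two bonds break, C9-N3 and C5-N7. N7-N3 is drawn double in the ring and triple in dinitrogen. C1-C4 is drawn double in the ring and single in the diene, where C9-C1 and C4-C5 are the double bonds.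

What did those drawings suggest? The forecaster reasoned that the release of so stable a gas should make the step strongly exergonic. It reasoned too that a thermally allowed, six-electron pericyclic process should keep the barrier down. The forecaster concluded that the transition state should come early and should resemble the reactant. The substituents were expected to make the two bonds differ. The forecaster thought that the methyl group on C5 should stabilise the character developing there and should weaken C5-N7. The forecaster expected C5-N7 to be the longer of the two, with C9-N3 trailing it. The forecaster judged that a single figure should do for the barrier, and it guessed a length for each breaking bond.

Now each of these questions goes to the calculation. Is there a true saddle point on the way? The optimised structure has a single imaginary frequency of 533i cm-1. And how many stages are there? The path runs in one stage.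

How much does the methylene end stretch? The path has C9-N3 at 1.50 Å at the reactant end of the path and C9-N3 at 1.89 Å at the transition state. The forecast of 2.05 Å for C9-N3 was 0.16 Å too long. The same question goes to the methyl-bearing carbon, where the path has C5-N7 at 1.51 Å at the reactant end of the path and C5-N7 at 1.85 Å at the transition state. The forecast of 2.15 Å for C5-N7 was 0.30 Å too long. Which of the two stands out at the saddle point? Set side by side, C9-N3 at the transition state, 1.89 Å, is longer than C5-N7, 1.85 Å.

A distance alone leaves the state of the bonding open, and that has to be known next. In what follows, charges are IAO charges and bond orders are Wiberg bond orders in the IAO basis, at B3LYP-D3(BJ)/def2-SVP. The two breaking bonds carry a C9-N3 bond order of 0.55 at the transition state and a C5-N7 bond order of 0.56. Around the rest of the ring the structure has a C9-C1 bond order of 1.31, a C4-C5 bond order of 1.23 and an N7-N3 bond order of 2.38. The remaining ring bond carries a C1-C4 bond order of 1.55.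

How far along does that put the step? C9-N3 has made 43% of its change in bond order, and C5-N7 has made 40% of its change in bond order. Comparing the two, C9-N3 and C5-N7 are about equally far along at the transition state. The two breaking bonds have made 42% of their change in bond order on average at the transition state. The blind forecast that the transition state would be early does not hold: the saddle point is central.

What remains to be asked is the energy. Here barriers are counted from the reactant at its lowest located minimum; unless something else is named they are given in free energy (low modes after Grimme, 1 atm), in the gas phase, at M06-2X/def2-TZVP//B3LYP-D3(BJ)/def2-SVP. For the whole step the calculation has a reaction energy of -50.3 kcal/mol in free energy (low modes after Grimme, 1 atm) between the separate, relaxed molecules of the two sides at M06-2X/def2-TZVP//B3LYP-D3(BJ)/def2-SVP in the gas phase. How high is the climb on the way there? The computed path carries a barrier in free energy (low modes after Grimme, 1 atm) above the reactant at its lowest located minimum at M06-2X/def2-TZVP//B3LYP-D3(BJ)/def2-SVP in the gas phase that comes to 13.5 kcal/mol. The blind forecast of 24.0 kcal/mol for the barrier in free energy (low modes after Grimme, 1 atm) above the reactant at its lowest located minimum at M06-2X/def2-TZVP//B3LYP-D3(BJ)/def2-SVP in the gas phase was 10.5 kcal/mol too high.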